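`N#CC[N:6]=[N+:2]=[N-:1].CO/[CH:8]=[CH:9]/C`

Start with the two pairs as drawn. Both use the same azide, `N#CC[N:6]=[N+:2]=[N-:1]`, with a cyanomethyl group on N6, the nitrogen that will bond to C8, and N1 at the far end, which will bond to C9. Both alkenes carry a methyl group on C9. The methoxy member uses `C/[CH:9]=[CH:8]/OC`, with a methoxy group on C8; the methyl member uses `C/[CH:8]=[CH:9]/C`, with a methyl group on C8. That is the one change, and it stands on an atom that gains a bond. Two bonds form, N6-C8 and N1-C9, C8-C9 and N2-N6 each drop to a single bond, and a ring of five atoms closes.

The forecaster reasoned that the oxygen lone pair would raise the occupied frontier orbital of the alkene and concentrate its coefficient on C9. It reasoned that joining C9 to N1 and C8 to N6 would be the orientation the electronics favour. The forecaster argued that a plain methyl group would offer neither gain. It judged that the price of a methoxy group next to N6 would be small against that gain. The forecaster expected the methoxy member to have the lower barrier, and it guessed a size for the gap.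

Barriers are counted from the separated molecules; unless something else is named they are given in electronic energy, in the gas phase, at ωB97M-V/def2-TZVP//B3LYP-D3(BJ)/def2-SVP. The blind forecast that the methoxy member would have the lower barrier holds: the barrier in electronic energy above the separated molecules at ωB97M-V/def2-TZVP//B3LYP-D3(BJ)/def2-SVP in the gas phase for the methyl member, 19.0 kcal/mol, is higher than that for the methoxy member, 17.4 kcal/mol. As to the size of the gap, the blind forecast of 3.0 kcal/mol for the gap by which the methoxy member would lie below the other, both barriers taken in electronic energy above the separated molecules at ωB97M-V/def2-TZVP//B3LYP-D3(BJ)/def2-SVP in the gas phase, came out 1.4 kcal/mol too large, which counts as a hit. In the calculation, the barrier in electronic energy above the separated molecules at ωB97M-V/def2-TZVP//B3LYP-D3(BJ)/def2-SVP in the gas phase of the methoxy member lies 1.6 kcal/mol below that of the methyl member.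

Now the transition states, one bond at a time. By bond order is meant the Wiberg bond order in the IAO basis, at B3LYP-D3(BJ)/def2-SVP. The changed group sits on C8, and the bond to ask about is N6-C8. The share of its change in bond order that N6-C8 has made at the transition state of the methyl member, 30%, is larger than that at the transition state of the methoxy member, 24%. The other forming bond is N1-C9. The two members are about the same in the mean share of their change in bond order that the two forming bonds have made and the share of its change in bond order that N1-C9 has made, all at the transition state. Within the methoxy member, at the transition state of the methoxy member, N1-C9 is further along than N6-C8. On how evenly the two new bonds form, the synchronicity at the transition state of the methyl member, 0.89, is larger than that at the transition state of the methoxy member, 0.75. The transition state is early in both members.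

Both products, `CO[C@@H]1[C@@H](C)N=NN1CC#N` and `C[C@@H]1[C@@H](C)N=NN1CC#N`, carry the new five-membered ring. For where the step ends, the reaction energy in electronic energy between the separate, relaxed molecules of the two sides at ωB97M-V/def2-TZVP//B3LYP-D3(BJ)/def2-SVP in the gas phase for the methyl member, -35.9 kcal/mol, and that for the methoxy member, -35.7 kcal/mol, are about the same. The barrier in electronic energy above the separated molecules at B3LYP-D3(BJ)/def2-SVP in the gas phase for the methyl member, 12.5 kcal/mol, is higher than that for the methoxy member, 10.3 kcal/mol.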